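The bonds that have to be made and broken are read from the labelled reaction `C=C/[CH:6]=[N+:2](/C)[O-:3].C[CH:5]=[S:1]>>C=C[C@@H:6]1[N:2](C)[O:3][C@H:5](C)[S:1]1`. As drawn, from left to right, this step is a 1,3-dipolar cycloaddition of a nitrone to a thiocarbonyl group. On the left stand two molecules. In the nitrone, C6 is doubly bonded to N2; C6 bears a hydrogen and a vinyl group, N2 bears a methyl group and a formal positive charge, and O3, singly bonded to N2, bears a formal negative charge. Its partner is a thioaldehyde, in which C5, bearing a hydrogen and a methyl group, is doubly bonded to S1. On the right stands one neutral molecule, a saturated five-membered ring of the atoms C6, N2, O3, C5 and S1. C6-S1 is a new bond, and O3-C5 is a new bond. C6-N2 drops to a single bond, and S1-C5 drops to a single bond; no pair of atoms comes apart. C6, with its vinyl group, and C5, with its methyl group, are stereocentres in the ring. Electronic energies in the gas phase are used throughout; the geometries come from B3LYP-D3(BJ)/def2-SVP and stay the same at both levels; by reaction energy is meant the difference between the separate, relaxed molecules of the two sides. At B3LYP-D3(BJ)/def2-SVP this step's reaction energy is -23.2 kcal/mol; at B3LYP-D3(BJ)/def2-TZVP it is -18.0 kcal/mol: the reaction energy shifts by +5.2 kcal/mol. Among the 40 steps counted for this class, the median shift is +5.3 kcal/mol and eight of ten fall between +4.3 kcal/mol and +7.0 kcal/mol; among those counted, this step lies inside that span. Given a further step of the class, the class's rule gives that step's reaction energy at B3LYP-D3(BJ)/def2-TZVP as the one at B3LYP-D3(BJ)/def2-SVP plus 5.3 kcal/mol, usually to within 1.7 kcal/mol, as far as that span reaches from the median; it is the shift's spread that the margin measures: how near either level comes to the true value is another matter. For this step the rule yields -23.2 kcal/mol plus 5.3 kcal/mol, that is -17.9 kcal/mol; the calculation at B3LYP-D3(BJ)/def2-TZVP has -18.0 kcal/mol, a gap of 0.1 kcal/mol, inside the margin.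

How often such an estimate holds was counted on some computed cases of the class; for further cases it may hold less often.

For steps of this kind the more reliable ωB97M-V/def2-TZVP puts the reaction energy about 10 kcal/mol lower than B3LYP-D3(BJ)/def2-TZVP does, which would make it about -28 kcal/mol for this step.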